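Bonds first: in `CC(C)(C)[C@:2]1(F)[CH:3]=[CH:5][C:6]1=O>>CC(C)(C)/[C:2](F)=[CH:3]/[CH:5]=[C:6]=O`, the bond C6-C2 has to break, and no new bond has to form between atoms that start apart. The drawing also redistributes the rest of the ring: C3-C2 rises to a double bond, C6-C5 rises to a double bond, and C5-C3 drops to a single bond. The step drawn here, read from left to right, is an electrocyclic ring opening of a cyclobutenone to a vinylketene.

Which groups sit on the reacting atoms? The drawn reactant is a four-membered ring. C2 bears a fluorine atom and a tert-butyl group, C6 bears the carbonyl oxygen, and C3 and C5 each bear one hydrogen. So the breaking bond joins the carbon with both substituents to the carbonyl carbon.

How far has C6-C2 stretched at the saddle point, and how much of the bond is left there? Bond orders are Wiberg bond orders in the IAO basis and charges are IAO charges, at B3LYP-D3(BJ)/def2-SVP. In the calculation, the reactant has a C6-C2 distance of 1.58 Å at the reactant end of the path and the saddle point has a C6-C2 distance of 2.11 Å at the transition state. The same structure carries a C6-C2 bond order of 0.39, and C6-C2 stands at 59% of its change in bond order.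

What have the ring bonds that change their drawn order done by that point? The optimised structure has a C6-C5 bond order of 1.35, a C3-C2 bond order of 1.31 and a C5-C3 bond order of 1.41.

Does charge shift across the breaking bond as it stretches? The two ends of that bond can be compared atom by atom. The reactant has a charge of 0.35 e on C6 at the reactant end of the path and a charge of 0.25 e on C2. The saddle point has a charge of 0.38 e on C6 at the transition state and a charge of 0.21 e on C2.

Where does the saddle point lie between the two ends, and does any intermediate interrupt the way? The saddle point is central, and the path runs in one stage.

How high is the climb? Energies now come in, and one convention covers them. Unless something else is named, an energy here is an electronic energy at M06-2X/def2-TZVP on geometries from B3LYP-D3(BJ)/def2-SVP in the gas phase and a barrier is counted from the minimum at the reactant end of the path. The calculation gives a 36.8 kcal/mol barrier above the minimum at the reactant end of the path, in electronic energy at M06-2X/def2-TZVP//B3LYP-D3(BJ)/def2-SVP in the gas phase.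

Does a continuum around the molecule move that barrier? The barrier, counted from the reactant at its lowest located minimum, rises by 1.4 kcal/mol on the way from the gas phase into the SMD (solvation model based on density) continuum model of acetonitrile, at B3LYP-D3(BJ)/def2-SVP, in electronic energy. The barrier, counted from the reactant at its lowest located minimum, moves by 0.9 kcal/mol on the way from the gas phase into the SMD (solvation model based on density) continuum model of toluene, at B3LYP-D3(BJ)/def2-SVP, in electronic energy: the two values count as about the same.

Where does the step end, with the ring gone and the chain of C2, C3, C5 and C6 open? The optimised structures give a reaction energy that comes to -6.9 kcal/mol between the minima at the two ends of the path, in electronic energy at M06-2X/def2-TZVP//B3LYP-D3(BJ)/def2-SVP in the gas phase.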